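Two bonds have to be made in `CO[C:5](C)=[C:2]=O.FC(F)[CH:3]=[O:7]>>CO[C@@:5]1(C)[C:2](=O)[O:7][C@H:3]1C(F)F`: C5-C3 forms between the end carbon of the ketene and the carbonyl carbon of the aldehyde, and C2-O7 forms between the central carbon of the ketene and the carbonyl oxygen of the aldehyde. Two drawn double bonds give way: C5-C2 drops to a single bond, and C3-O7 drops to a single bond. The ketene bears a methoxy group and a methyl group on C5, while C2 carries its own carbonyl oxygen and no other substituent. The aldehyde is difluoroacetaldehyde: C3 bears one hydrogen and a difluoromethyl group, and O7 is bonded to C3 alone. The product contains a new four-membered ring. In that ring C2 bears its carbonyl oxygen and is now singly bonded to O7, which makes it the carbon of a cyclic ester group. C5 and C3 are now stereocentres, each with its configuration as drawn.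

This reaction's class has a card (the numbers of one class's reactions, counted together), which rests on 43 reactions of our own computing; each is, as drawn, a [2+2] cycloaddition of a ketene with a carbonyl compound to a beta-lactone; all of them pair dichloroketene, or a ketene with a methyl group and a further group on its end carbon, with an aliphatic aldehyde. At ωB97M-V/def2-TZVP//B3LYP-D3(BJ)/def2-SVP in the gas phase, all energies are electronic; a barrier counts from the separated molecules. The card's median barrier is 20.5 kcal/mol, and eight of ten of its barriers lie between 14.8 kcal/mol and 26.1 kcal/mol. How far the median of the others carries as an estimate, the members show: left out in turn and given it, they are missed by 3.4 kcal/mol on the mean; for 37% of them it lies within two kcal/mol. The estimate for this reaction is 20.5 kcal/mol: the median of the members beside it. This reaction's barrier from the calculation itself is 19.7 kcal/mol. Of the card's barriers eight in ten fill a range, and this one lies inside it. The estimate came out 0.8 kcal/mol too high, a miss smaller than the card's mean error of 3.4 kcal/mol. At the saddle point, for C5-C3 the card's middle eight tenths run from 2.11 Å to 2.60 Å, the card's estimate is 2.39 Å, the calculated length 2.13 Å; for C2-O7 the card's middle eight tenths run from 1.58 Å to 2.08 Å, the card's estimate is 1.86 Å, the calculated length 2.06 Å.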